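In `[CH3:7][OH:4].CC(C)(C)C/[CH:8]=[N:1]/C>>[CH2:7]=[O:4].CC(C)(C)C[CH2:8][NH:1]C`, two bonds are made, H7-C8 and H4-N1, and two are broken, H7-C7 and O4-H4. The step drawn here, read from left to right, is an uncatalysed transfer of two hydrogens from an alcohol to an imine. The alcohol on the left is methanol, `[CH3:7][OH:4]`, in which C7 bears H7 and two further hydrogens and is singly bonded to O4, and O4 bears H4. The imine, `C/[N:1]=[CH:8]/CC(C)(C)C`, has a double bond between C8 and N1. C8 carries one hydrogen and a neopentyl group, a methylene joined to a tert-butyl group; N1 carries a methyl group and no hydrogen. On the right stand formaldehyde, `[CH2:7]=[O:4]`, and the amine `C[NH:1][CH2:8]CC(C)(C)C`. The reacting atoms lie on two separate molecules, C7 and O4 on one, C8 and N1 on the other. H7 passes from C7 to C8, and H4 passes from O4 to N1. H7 and H4 start on the neighbouring atoms C7 and O4 and end on the neighbouring atoms C8 and N1. C7-O4 rises to a double bond. C8-N1 drops to a single bond. In formaldehyde, C7 bears two hydrogens. In the amine, C8 bears the former H7, one further hydrogen and the neopentyl group's methylene, and N1 bears the former H4, the methyl group and C8. The two levels differ in how the energy is computed, not in the structures: the geometries are those of B3LYP-D3(BJ)/def2-SVP; reaction energies are differences between the separate, relaxed molecules of the two sides; the comparison is of electronic energies in the gas phase. This step's reaction energy reads 0.0 kcal/mol at B3LYP-D3(BJ)/def2-SVP and 3.5 kcal/mol at B3LYP-D3(BJ)/def2-TZVP; that is a shift of +3.5 kcal/mol. For this class (168 counted steps), shifts run from +1.2 kcal/mol to +3.2 kcal/mol in eight cases of ten, with a median of +2.1 kcal/mol; this step, one of those counted, lies over that span. For a further step of this class, the reaction energy at B3LYP-D3(BJ)/def2-TZVP is estimated as the one at B3LYP-D3(BJ)/def2-SVP plus 2.1 kcal/mol, allowing 1.1 kcal/mol, as far as that span reaches from the median; it is the shift's spread that the margin measures: how near either level comes to the true value is another matter. Worked on this step, 0.0 kcal/mol plus 2.1 kcal/mol makes 2.1 kcal/mol; the value computed at B3LYP-D3(BJ)/def2-TZVP is 3.5 kcal/mol; the two values lie 1.4 kcal/mol apart, outside the margin.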